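`C/[N+:5]([CH2-:8])=[CH:3]\c1ccc(F)cc1.C[C:9]#[CH:4]>>C[N:5]1[CH2:8][CH:4]=[C:9](C)[C@H:3]1c1ccc(F)cc1`

`C/[N+:5]([CH2-:8])=[CH:3]\[c:1]1ccc([N+](=O)[O-])cc1.C[C:9]#[CH:4]>>C[N:5]1[CH2:8][CH:4]=[C:9](C)[C@H:3]1[c:1]1ccc([N+](=O)[O-])cc1`

The pair shown is made of two reactions of a single class: each time, from left to right as drawn, a 1,3-dipolar cycloaddition of an azomethine ylide to an alkyne.

The single change between the two structures is one substituent on the benzene ring: the 4-fluorophenyl member has fluorine at the ring position where the 4-nitrophenyl member has a nitro group. On the left-hand side of each reaction stand two separate molecules. One is the azomethine ylide, in which N5 carries a formal positive charge and a methyl group, C8 is a methylene end with a formal negative charge, and C3 is joined to N5 by a double bond and bears the aryl group. The other is the alkyne, with a methyl group on C9 and a hydrogen on C4. On the right-hand side of each reaction stands one neutral molecule. It has two bonds that the left-hand side lacks: C3-C9 and C8-C4. These close a five-membered ring of N5, C8, C4, C9 and C3. C3-N5, double on the left-hand side, is a single bond on the right-hand side. C9-C4, triple on the left-hand side, is a double bond on the right-hand side. The formal charges on N5 and C8 are gone. The varied group, 4-fluorophenyl in one member and 4-nitrophenyl in the other, stands on C3 on both sides, directly on an atom whose bonds change. The fluorine and the nitro group themselves lie further off, each on the ring carbon opposite the one bonded to C3.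

Only the level changes; the reaction energies stay electronic and in the gas phase; the same structures, those optimised at B3LYP-D3(BJ)/def2-SVP, are used at both levels; a difference of 1.0 kcal/mol or less is too close to call; above that, the lower reaction energy is the more negative or less positive one; one definition serves both members: right-hand side less left-hand side, taken between the separate, relaxed molecules of the two sides.

The 4-fluorophenyl member's reaction energy at M06-2X/def2-TZVP amounts to -82.4 kcal/mol, the 4-nitrophenyl member's to -78.8 kcal/mol: the 4-fluorophenyl member is lower in reaction energy by 3.6 kcal/mol.

Taken at ωB97M-V/def2-TZVP, the reaction energy is -89.3 kcal/mol in the 4-fluorophenyl member's case and -86.5 kcal/mol in the 4-nitrophenyl member's: a difference of 2.8 kcal/mol, and the 4-fluorophenyl member lies lower.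

Subtracting the 4-fluorophenyl member's reaction energy from the 4-nitrophenyl member's gives the energy of a formal exchange: the 4-nitrophenyl member's reaction forwards, the 4-fluorophenyl member's backwards.

Between M06-2X/def2-TZVP and ωB97M-V/def2-TZVP the shifts in reaction energy are -6.9 kcal/mol for the 4-fluorophenyl member, -7.7 kcal/mol for the 4-nitrophenyl member; the difference between the two changes by 0.8 kcal/mol, from +3.6 kcal/mol to +2.8 kcal/mol.

The count for this class covers 876 pairs built from 582 reactions: this change of level shifts a reaction energy by 5.6 kcal/mol and the difference within a pair by 0.4 kcal/mol, median sizes; in eight pairs out of ten the difference changes by at most 0.9 kcal/mol; a lower member is named at M06-2X/def2-TZVP in 762 pairs; at ωB97M-V/def2-TZVP that member stays lower in 750, gives way in none, and the call is too close in 12; this pair is one of the pairs counted for the class.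

If a pair is a new one of this class, the difference at M06-2X/def2-TZVP serves as the estimate at ωB97M-V/def2-TZVP, to within 0.9 kcal/mol eight times out of ten; the ranking is kept in 750 of 762 ranked pairs; one reaction energy alone shifts by 5.6 kcal/mol in the median, at least double the 0.4 kcal/mol of a difference; the 0.9 kcal/mol reflects how the differences scatter, not how accurate either level is.

For this pair the rule is off by 0.8 kcal/mol, a miss within the 0.9 kcal/mol that covers eight pairs in ten; the 4-fluorophenyl member stays the lower member, at M06-2X/def2-TZVP and at ωB97M-V/def2-TZVP.

How often such an estimate holds was counted on some computed cases of the class; for further cases it may hold less often.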